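The first thought on seeing these structures would go to the tertiary carbon that holds the ether oxygen. The reaction as drawn is `c1(Br)cc([c:8]([cH:2][c:10]1[O:6][C:9](C)([CH:3]=[CH2:5])C)[C@H]1S(=O)(C[C@H](CS1(=O)=O)C(C)(C)C)=O)[N+]([O-])=O>>[C:10]1([C@@H:2]([CH2:5][CH:3]=[C:9](C)C)[C:8](=C(C=C1Br)[N+](=O)[O-])[C@H]1S(=O)(=O)C[C@H](CS1(=O)=O)C(C)(C)C)=[O:6]`. The step is a Claisen rearrangement of an allyl aryl ether. Between the two sides C5-C2 forms and C9-O6 breaks. The benzene ring of the reactant gives way to a ring in which C10 bears a carbonyl group and C2 bears a hydrogen and the new side chain. In that chain C3-C9 becomes double and C5-C3 becomes single, and the two methyl groups stay on C9.

The forecaster reasoned that the two methyl groups on C9 would weaken the carbon-oxygen bond. It reasoned that C9 could carry positive charge at the saddle point, as part of an allyl-cation-like fragment. The forecaster thought that the nitro group para to the oxygen and the ortho bromine would make the aryloxy fragment a better electron acceptor. In the forecaster's view that should favour polar cleavage of C9-O6. The forecaster judged that the electron-withdrawing sulfone ring next to C2 would reinforce the same polarisation. The forecaster reasoned that the ring's lost aromatic character would keep the barrier up. It expected the tertiary centre and the acceptor substituents to bring the barrier below that of a plain allyl aryl ether. The forecaster pictured a dissociative transition state with both partial bonds long. The breaking bond C9-O6 should be stretched well beyond a normal ether length. The forming bond C5-C2 should be the longer of the two, held back by the adjacent substituent and by the ring's resistance to losing its aromatic character.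

A neural network potential named OrbMol v2 gave both energies and geometries. The measure is gas-phase electronic energy, from the starting minimum. The height of the step comes out as a barrier of 30.5 kcal/mol. The blind guess of 28.0 kcal/mol for the barrier proved 2.5 kcal/mol too low. For the whole step the computation gives a reaction energy of 10.4 kcal/mol from start to end of the path. The path was traced from one starting conformer.

Next come the bonds themselves. Wiberg bond orders are those of GFN2-xTB. The two partial bonds carry C5-C2 with a bond order of 0.30 at the transition state and C9-O6 with a bond order of 0.15. The neighbouring ring and carbonyl bonds show C10-C2 with a bond order of 1.15, C2-C8 with a bond order of 1.30 and O6-C10 with a bond order of 1.55. The allyl fragment adds C3-C9 with a bond order of 1.42 and C5-C3 with a bond order of 1.49.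

The geometry of the ether bond appears in C9-O6 measuring 1.47 Å at the path's start and C9-O6 measuring 2.31 Å in the transition state. The guess of 2.30 Å for C9-O6 was 0.01 Å too short. For the new bond the optimised structures give C5-C2 at 1.57 Å at the product end of the path and C5-C2 measuring 2.24 Å in the transition state. The guess of 2.45 Å for C5-C2 turned out 0.21 Å too long. The potential imitates ωB97M-V with def2-TZVPD. One shift fitted to DFT on related steps lowered the energy of the saddle point by three tenths of a kcal/mol.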